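A forecaster saw the drawn structures and the bonds that change, and no number from the calculation. The reaction as drawn is `N#Cc1ccc(Cn2c3c(nc2Nc2c(C)ccc(CN(CC)CC)[c:9]2[O-:4])cccc3)cc1.[CH3:5][Cl:8]>>c1cccc2c1n(Cc1ccc(C#N)cc1)c(n2)Nc1[c:9]([O:4][CH3:5])c(ccc1C)CN(CC)CC.[Cl-:8]`. The step is a halide displacement at carbon by an aryloxide. In the reactants the negative formal charge sits on O4, which is bonded to the ring carbon C9, and in the products it sits on Cl8. One ring neighbour of C9 carries the diethylaminomethyl group. The other carries an amino nitrogen that links the ring to a benzimidazole, and a ring nitrogen of that benzimidazole bears a cyanobenzyl group. C5 carries three hydrogens and Cl8. From left to right O4-C5 forms and C5-Cl8 breaks.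

The forecaster pictured O4 approaching C5 opposite to the departing chlorine. Charge spread into the ring should make this anion much softer than a bare alkoxide. The neighbouring amino hydrogen should stabilise O4 further, and the forecaster reasoned that this would reduce its nucleophilicity. The step should therefore release only a moderate amount of energy. Part of that stabilising contact should weaken as charge moves away from oxygen. The two groups beside the oxygen should also impede the approach a little. The forecaster concluded that the barrier would exceed that of a bare alkoxide. With a weak nucleophile and a moderate release of energy, the transition state should be somewhat later than for a hard oxygen anion. The forecaster expected C5-Cl8 to be stretched short of complete extension at the saddle point. O4-C5 should remain long there compared with the bond in the product.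

OrbMol v2 (a neural network potential) gave both geometries and energies. The measure is gas-phase electronic energy, from the complex of both partners, except where stated. For the step as drawn, the calculation finds a barrier of 16.5 kcal/mol. The blind guess of 19.0 kcal/mol for the barrier turned out 2.5 kcal/mol too high. The path was followed from one starting conformer.

The charges and the Wiberg bond orders are those of GFN2-xTB. The saddle point shows an O4-C5 bond order of 0.37 at the transition state and a C5-Cl8 bond order of 0.49. Beside these stands a C9-O4 bond order of 1.23.

Now the distances. On the oxygen side, the optimised structures have O4-C5 at 1.43 Å at the path's product end. The saddle point has O4-C5 of length 2.01 Å in the transition state, and the forecast of 1.96 Å for O4-C5 came out 0.05 Å too short. On the chlorine side, the computed geometry has C5-Cl8 of length 1.80 Å in the path's first minimum. The saddle point has C5-Cl8 of length 2.24 Å in the transition structure. The forecast of 2.17 Å for C5-Cl8 lay 0.07 Å too short. The potential was trained to match ωB97M-V with def2-TZVPD.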